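In `Fc1ccc([C:9]#[N+:2][O-:3])cc1.C[C:7]#[C:8]C=O>>C[c:7]1[o:3][n:2][c:9](-c2ccc(F)cc2)[c:8]1C=O`, two bonds have to be made, C9-C8 and O3-C7. As drawn, from left to right, this step is a 1,3-dipolar cycloaddition of a nitrile oxide to an alkyne.

Nothing is broken outright on this page: every atom of both molecules ends up in the one product, and no small fragment is lost. The nitrile oxide `[O-:3][N+:2]#[C:9]c1ccc(F)cc1` brings a chain of three reacting atoms. C9 is joined to N2 by a triple bond, and N2 is joined to O3 by a single bond. As drawn, N2 carries a formal positive charge and O3 a formal negative charge. C9 holds a benzene ring, and that ring has a fluorine on the carbon opposite the point of attachment.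

The alkyne `C[C:7]#[C:8]C=O` is a small molecule of four carbons. C7 and C8 are the two ends of its triple bond, C7 carries a methyl group and C8 carries an aldehyde group. The two ends are different, so there are two ways to pair them with the ends of the nitrile oxide. The drawn reaction takes one of them: C9 goes to the aldehyde end and O3 goes to the methyl end.

At the saddle point, the reacting atoms form a ring of five atoms.

The product `C[c:7]1[o:3][n:2][c:9](-c2ccc(F)cc2)[c:8]1C=O` is an isoxazole, a new five-membered ring. The C9-N2 triple bond drops to a double bond, and so does the C8-C7 triple bond. O3 now bears both N2 and C7, and neither formal charge remains.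

On geometries from B3LYP-D3(BJ)/def2-SVP throughout: electronic energies in the gas phase, with barriers from the separated molecules. This step's barrier reads 14.5 kcal/mol at B3LYP/def2-SVP and 7.4 kcal/mol at B3LYP-D3(BJ)/def2-SVP, a move by -7.1 kcal/mol. Over 111 steps of the class, computed alike, that change has a median of -6.8 kcal/mol; its middle eight tenths run from -8.5 kcal/mol to -5.2 kcal/mol: this step lies inside that span. In eight of ten or more of these steps the class's median, added to the barrier at B3LYP/def2-SVP, gave the barrier at B3LYP-D3(BJ)/def2-SVP to within 1.7 kcal/mol: on a next step of the class computed alike allow for that much. For this step the sum is 7.7 kcal/mol and the barrier at B3LYP-D3(BJ)/def2-SVP 7.4 kcal/mol: 0.3 kcal/mol apart, within the allowance; taken as it is, the barrier at B3LYP/def2-SVP misses that at B3LYP-D3(BJ)/def2-SVP by 7.1 kcal/mol; this step is itself among the 111 steps counted.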